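The ring in which the bonds change in `CCOC(=O)[C:4]#[N+:7][O-:8].C/[CH:9]=[N:3]/C>>CCOC(=O)[C:4]1=[N:7][O:8][C@@H:9](C)[N:3]1C` holds five atoms: C4, N7, O8, C9 and N3. The step drawn here, read from left to right, is a 1,3-dipolar cycloaddition of a nitrile oxide to an imine. Partner A is `CCOC(=O)[C:4]#[N+:7][O-:8]`, which bears C4, N7 and O8, and partner B is `C/[CH:9]=[N:3]/C`, which bears N3 and C9.

Two bonds form, C4-N3 and O8-C9, and each joins one partner to the other. The new ring runs from C4 through N3, C9, O8 and N7 and back to C4. On both sides of the arrow, C4 carries the ester group, N3 a methyl group, and C9 a methyl group and a hydrogen. C4-N7 is drawn triple on the left and double on the right. N3-C9 drops to a single bond. N7-O8 is drawn as a single bond on both sides, with formal charges on N7 and O8 on the left alone.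

Throughout, by bond order is meant the Wiberg bond order in the IAO basis, by charge the IAO charge, at B3LYP-D3(BJ)/def2-SVP. Do the two new bonds grow at one pace, or does one go ahead of the other? Where between the two ends does the saddle point lie? Which partner gives up electrons on the way there? How high is that point, and where does the step end?

The optimised saddle point shows lengths of 2.00 Å for C4-N3 and 2.88 Å for O8-C9 at the transition state. For comparison, the closed ring has C4-N3 measuring 1.39 Å at the product end of the path, and O8-C9 measuring 1.43 Å. Turning to bond orders, the bond order of O8-C9 at the transition state, 0.07, is smaller than that of C4-N3, 0.34. Counted as progress, C4-N3 has covered 30% of the way to its product bond order at the transition state, and O8-C9 has covered 7% of the way to its product bond order. The bonds already present stand at C4-N7 with a bond order of 2.00, N3-C9 with a bond order of 1.80 and N7-O8 with a bond order of 1.44. In the sequence of events, along the path C4-N3 changes before O8-C9, and the path runs in two stages through a single transition state, with no minimum between them. As for the position of this point, the transition state is early, and the two forming bonds have made 19% of their change in bond order on average at the transition state.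

On the question of electrons, partner B has given up 0.21 e of charge at the transition state, and partner A has taken up 0.21 e of charge at the transition state.

The height of the saddle point comes next. Unless the sentence names something else, read every energy as electronic energy at ωB97M-V/def2-TZVP on geometries from B3LYP-D3(BJ)/def2-SVP in the gas phase and every barrier as measured from the complex of the two partners. As computed, with the saddle point and the minima on both sides kept as optimised at B3LYP-D3(BJ)/def2-SVP, the barrier in electronic energy above the complex of the two partners in the gas phase comes to 14.1 kcal/mol at B3LYP-D3(BJ)/def2-SVP, 13.0 kcal/mol at B3LYP-D3(BJ)/6-31G(d), 14.2 kcal/mol at B3LYP-D3(BJ)/def2-TZVP, 13.9 kcal/mol at PBE0-D3(BJ)/def2-TZVP and 16.3 kcal/mol at ωB97M-V/def2-TZVP. In the calculation, at B3LYP-D3(BJ)/def2-SVP, in electronic energy, the SMD (solvation model based on density) continuum model of acetonitrile in place of the gas phase moves the barrier, counted from the separated molecules, by 0.6 kcal/mol: the two values count as about the same. The calculation closes the step with a -38.6 kcal/mol reaction energy at ωB97M-V/def2-TZVP//B3LYP-D3(BJ)/def2-SVP in the gas phase, in electronic energy, between the minima at the two ends of the path.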